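Two bonds form in `Br[C:8]([CH:9]=[CH2:3])=[CH2:5].C[C:7](C(=O)C(F)(F)F)=[CH2:6]>>C[C@@:7]1(C(=O)C(F)(F)F)[CH2:5][C:8](Br)=[CH:9][CH2:3][CH2:6]1`: C3-C6 and C5-C7. On the board, C3-C9 drops to a single bond, C8-C5 drops to a single bond, C6-C7 drops to a single bond, and C9-C8 rises to a double bond. The bromine stays on C8, and the trifluoroacetyl and methyl groups stay on C7. We end with a six-membered ring running through C7, C5, C8, C9, C3 and C6.

The step drawn here, read from left to right, is a Diels-Alder reaction.

The calculation locates a saddle point for this step, exo, with the trifluoroacetyl carbonyl group s-cis to the C6-C7 double bond and with the reacting atoms in a ring of six atoms. We take our geometries from B3LYP-D3(BJ)/def2-SVP: the saddle point and the minima on both sides are optimised there. Every other level we write up is a single point on those geometries.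

So we have questions to put. How high is the barrier at the geometry's own level? How far from that number does each other level land? And what happens to the reaction energy?

We begin at home. Here the level is B3LYP-D3(BJ)/def2-SVP in the gas phase, energies are told in electronic energy and a barrier is measured from the separated molecules, save where something else is named. The calculation gives the step an 8.9 kcal/mol barrier above the separated molecules, in electronic energy at B3LYP-D3(BJ)/def2-SVP in the gas phase. Across the whole step we find a -43.9 kcal/mol reaction energy between the separate, relaxed molecules of the two sides, in electronic energy at B3LYP-D3(BJ)/def2-SVP in the gas phase.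

Now we change the basis set and write up B3LYP-D3(BJ)/6-31G(d). This single point gives the saddle an 8.2 kcal/mol barrier above the separated molecules, in electronic energy at B3LYP-D3(BJ)/6-31G(d)//B3LYP-D3(BJ)/def2-SVP in the gas phase. For the two ends we now have a -44.0 kcal/mol reaction energy between the separate, relaxed molecules of the two sides, in electronic energy at B3LYP-D3(BJ)/6-31G(d)//B3LYP-D3(BJ)/def2-SVP in the gas phase. With B3LYP-D3(BJ)/def2-SVP as the reference, B3LYP-D3(BJ)/6-31G(d)//B3LYP-D3(BJ)/def2-SVP moves the barrier, counted from the separated molecules, by no more than 0.7 kcal/mol, in electronic energy in the gas phase: the two values count as about the same.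

We stay with that basis set and take the next name on our list, B3LYP/6-31G(d). Here the saddle carries an 18.9 kcal/mol barrier above the separated molecules, in electronic energy at B3LYP/6-31G(d)//B3LYP-D3(BJ)/def2-SVP in the gas phase. The two ends come with a -34.8 kcal/mol reaction energy between the separate, relaxed molecules of the two sides, in electronic energy at B3LYP/6-31G(d)//B3LYP-D3(BJ)/def2-SVP in the gas phase. With B3LYP-D3(BJ)/def2-SVP as the reference, B3LYP/6-31G(d)//B3LYP-D3(BJ)/def2-SVP gives a barrier, counted from the separated molecules, that is 10.0 kcal/mol higher, in electronic energy in the gas phase.

Our final entry returns to the basis set of the geometry and brings in another functional: PBE0-D3(BJ)/def2-SVP. The saddle now has a 7.4 kcal/mol barrier above the separated molecules, in electronic energy at PBE0-D3(BJ)/def2-SVP//B3LYP-D3(BJ)/def2-SVP in the gas phase. The whole step comes out with a -54.2 kcal/mol reaction energy between the separate, relaxed molecules of the two sides, in electronic energy at PBE0-D3(BJ)/def2-SVP//B3LYP-D3(BJ)/def2-SVP in the gas phase. With B3LYP-D3(BJ)/def2-SVP as the reference, PBE0-D3(BJ)/def2-SVP//B3LYP-D3(BJ)/def2-SVP gives a barrier, counted from the separated molecules, that is 1.5 kcal/mol lower, in electronic energy in the gas phase.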